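`CS[C:5](=[S:2])[O:3][C@@H:6]1CC[CH2:7]1`

Question: what happens to the barrier and the transition state of this elimination when the cyclobutyl group on O3 in `CS[C:5](=[S:2])[O:3][CH:6]1CC[CH2:7]1` is replaced by the 3,3,3-trifluoropropyl group in `CSC(=S)OCCC(F)(F)F`?

Answer: in both reactants C5 carries S2, O3 and a methylsulfanyl group, and the varied group stands on O3. That group is no distant spectator, since its carbons C6 and C7 are reacting atoms. In the cyclobutyl member C6 bears O3 and two ring carbons, one of them C7. In the 3,3,3-trifluoropropyl member C6 is a methylene bonded to O3 and C7, and the trifluoromethyl group stands on C7. In each member H7-S2 forms, H7-C7 and C6-O3 break, C7-C6 and O3-C5 rise to double bonds, and C5-S2 drops to a single bond. The reacting atoms form a ring of six atoms at the transition state. The products are `CSC(=O)S` with `C1=CCC1` or `C=CC(F)(F)F`.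

The forecaster reasoned that C6-O3 cleavage would run ahead of the hydrogen transfer and leave positive charge on C6. It reasoned that the trifluoromethyl group would pull electron density away from that primary carbon. The secondary C6 of the ring should support the charge better. The forecaster expected the double bond forming inside the four-membered ring to count against the cyclobutyl member. The forecaster expected the cyclobutyl member to have the lower barrier, and it also guessed the size of the gap.

What follows is electronic energy at ωB97M-V/def2-TZVP on geometries from B3LYP-D3(BJ)/def2-SVP in the gas phase wherever nothing else is named, with each barrier counted from the reactant at its lowest located minimum. Concerning the ranking of the two members, the blind forecast that the cyclobutyl member would have the lower barrier holds: the barrier in electronic energy above the reactant at its lowest located minimum at ωB97M-V/def2-TZVP//B3LYP-D3(BJ)/def2-SVP in the gas phase for the cyclobutyl member, 45.0 kcal/mol, is lower than that for the 3,3,3-trifluoropropyl member, 46.7 kcal/mol. The blind forecast of 2.0 kcal/mol for the gap by which the cyclobutyl member would lie below the other, both barriers taken in electronic energy above the reactant at its lowest located minimum at ωB97M-V/def2-TZVP//B3LYP-D3(BJ)/def2-SVP in the gas phase, came out 0.3 kcal/mol too large, which counts as a hit. In the comparison of the members, the barrier in electronic energy above the reactant at its lowest located minimum at ωB97M-V/def2-TZVP//B3LYP-D3(BJ)/def2-SVP in the gas phase of the cyclobutyl member lies 1.7 kcal/mol below that of the 3,3,3-trifluoropropyl member. The barrier in electronic energy above the reactant at its lowest located minimum at B3LYP-D3(BJ)/def2-SVP in the gas phase for the cyclobutyl member, 38.8 kcal/mol, is lower than that for the 3,3,3-trifluoropropyl member, 41.1 kcal/mol.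

Now the two transition states. By bond order is meant the Wiberg bond order in the IAO basis, by charge the IAO charge, at B3LYP-D3(BJ)/def2-SVP. The transition state is central in both members. Start with C6-O3, the bond that joins the varied group to O3: at the transition state of the cyclobutyl member, H7-S2 is less advanced than C6-O3, and at the transition state of the cyclobutyl member, H7-C7 is less advanced than C6-O3. The hydrogen in transit comes next, and H7-C7 and H7-S2 are about equally far along at the transition state of the cyclobutyl member. Across both members, the two members are about the same in the mean share of their change in bond order that the three forming and breaking bonds have made and the charge on H7, all at the transition state. On the evenness of the bond changes, the synchronicity at the transition state of the 3,3,3-trifluoropropyl member, 0.90, is larger than that at the transition state of the cyclobutyl member, 0.76. For the end of the step, the reaction energy in electronic energy between the separate, relaxed molecules of the two sides at ωB97M-V/def2-TZVP//B3LYP-D3(BJ)/def2-SVP in the gas phase for the cyclobutyl member, 19.4 kcal/mol, is higher than that for the 3,3,3-trifluoropropyl member, 14.3 kcal/mol.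

The charges on the reacting atoms remain. At O3, the charge on O3 at the transition state of the 3,3,3-trifluoropropyl member, -0.40 e, is more positive than that at the transition state of the cyclobutyl member, -0.43 e. At S2, the atom receiving H7, the charge on S2 at the transition state of the cyclobutyl member, -0.20 e, is more negative than that at the transition state of the 3,3,3-trifluoropropyl member, -0.14 e. At C6, the charge on C6 at the transition state of the 3,3,3-trifluoropropyl member, -0.06 e, is more negative than that at the transition state of the cyclobutyl member, 0.08 e. At C7, the atom giving up H7, the charge on C7 at the transition state of the cyclobutyl member, -0.26 e, is more positive than that at the transition state of the 3,3,3-trifluoropropyl member, -0.33 e.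

Which charge at the transition state goes with the barrier in this pair?

In this pair the lower barrier in electronic energy above the reactant at its lowest located minimum at ωB97M-V/def2-TZVP//B3LYP-D3(BJ)/def2-SVP in the gas phase goes with the less negative charge on C7 at the transition state.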